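`CN(c1ccncc1)n1ccc([CH:5]=[O:7])c1.[IrH+:4]1<-2<-3<-4<-5(<-[NH2:3]CC[N:1]1S(=O)(C)=O)<-[c]1([c]2(C)[c-]3([c]5([c]14C)C)C)C`

I begin at the metal. Beside Ir4 I see a ring of carbons carrying methyl groups, then N1 with its sulfonyl group, then N3, tied back to N1 by an ethane bridge. Ir4, N1, N3 and that bridge close a chelate ring. The sulfonyl group carries a methyl group of its own. H4 sits on Ir4, and H3 sits on N3. This is the step: `CN(c1ccncc1)n1ccc([CH:5]=[O:7])c1.[IrH+:4]1<-2<-3<-4<-5(<-[NH2:3]CC[N:1]1S(=O)(C)=O)<-[c]1([c]2(C)[c-]3([c]5([c]14C)C)C)C>>CN(c1ccncc1)n1ccc([CH2:5][OH:7])c1.[Ir+:4]1<-2<-3<-4<-5([NH:3]CC[N:1]1S(=O)(C)=O)<-[c]1(C)[c]5([c]4([c-]3(C)[c]21C)C)C`. At the start Ir4 holds pentamethylcyclopentadienyl and a mesylated ethylenediamine. I turn to the partner, an aldehyde. C5 is double-bonded to O7 and hangs on a pyrrole ring. The ring nitrogen of that pyrrole bears a further nitrogen, which holds a methyl group and a pyridine ring. Behind the geometries and energies stands a neural network potential named OrbMol v2. I now read the labels as a change. What happens here is the reduction of a carbonyl group by an iridium hydride and the amine bound beside it. By the drawing, C5-H4 and O7-H3 form, and Ir4-H4 and N3-H3 break.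

The drawing leaves questions open. Do the partners stay apart or together? The two drawn molecules form a single complex at the start and at the end. What charge does the whole carry? The whole is neutral, as the charges drawn on the metal and on its ring cancel. How do the partners lie against each other? In the arrangement computed, the aromatic ring on C5 points away from the ring ligand of Ir4. Does H4 leave Ir4 before H3 leaves N3? The hydride still bridges metal and carbon at the saddle point, nearer to carbon, while the proton is on the move.

I follow H4 first. Ir4-H4 goes from 1.59 Å in the starting form to 1.81 Å at the top of the barrier. C5-H4 is 1.27 Å at the top of the barrier and 1.10 Å in the final form. Now I follow H3. N3-H3 moves from 1.02 Å in the starting form to 1.23 Å at the top of the barrier. At the top of the barrier the angle N3-H3-O7 comes to 161°. In the final form O7-H3 is 0.97 Å. No length is given for O7-H3 in the transition structure, where the method is less sure. The carbonyl group comes next. In the starting form O7-C5 is 1.22 Å, at the top of the barrier 1.32 Å, in the final form 1.42 Å. I finish the shape with the nitrogens on Ir4. Ir4-N3 runs from 2.14 Å through 2.09 Å at the top of the barrier to 1.92 Å. At the top of the barrier Ir4-N1 stands at 2.09 Å; it is 2.12 Å in the starting form and 2.04 Å in the final form.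

Now I want the energies. OrbMol v2 approximates ωB97M-V/def2-TZVPD, and a small network trained at that level on like steps corrected the electronic energies. Electronic energies hold no zero-point energy, while a hydrogen moves in this step. Barriers count from the starting minimum, as gas-phase electronic energy. The climb reaches a saddle point 27.5 kcal/mol above the start. One conformer and arrangement of the partners was followed, and a lower one may exist. The second minimum sits 7.2 kcal/mol above the first. The final form faces a barrier that comes to 20.3 kcal/mol for the way back. Just this step of the cycle was computed.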